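The forecaster could see two drawn structures and the list of bonds that change, and nothing more: no geometry, no energy, no bond order. The starting material is the open chain `N/[C:7](O)=[CH:4]/[CH:6]=[O:1]`. In it C7 carries an amino group and a hydroxy group and is double-bonded to C4. C4 is joined to C6, the aldehyde carbon, and C6 is double-bonded to O1. The product is `N[C@@:7]1(O)[O:1][CH:6]=[CH:4]1`, a four-membered ring made of C7, O1, C6 and C4. To get there, C7-O1 forms. As drawn, C7-C4 drops to a single bond, C6-C4 rises to a double bond, and C6-O1 drops to a single bond. C7 ends up as a saturated carbon with three heteroatoms on it.

From these drawings the forecaster reasoned that this is a ring closure of a conjugated four-atom chain onto itself. It reasoned that this is the reverse of an easy ring opening, so the closure should cost energy overall and should carry a high barrier. The forecaster argued that the lone pairs on the amino and hydroxy groups would feed through the chain toward the aldehyde oxygen, and that closing the ring would throw this delocalisation away. The forecaster thought that the heteroatoms would give some help along the way, and that this would take the barrier somewhat under that of a pure hydrocarbon closure. Because the step should cost so much energy, the forecaster concluded that the transition state would come late on the path. The new bond between carbon and oxygen was therefore expected to be fairly short at that point, though still longer than in the finished ring.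

Now to the calculation, beginning with the geometry. The reacting atoms form a ring of four atoms at the saddle point, which has a single imaginary frequency of 256i cm-1, and the path runs in one stage. The optimised structure there shows C7-O1 measuring 1.80 Å at the transition state. On that distance, the forecast of 1.95 Å for C7-O1 was 0.15 Å too long, which counts as a hit. For reference, the closed ring has C7-O1 measuring 1.62 Å at the product end of the path.

How far have the bonds come at that point? A word on terms: by bond order is meant the Wiberg bond order in the IAO basis, by charge the IAO charge, at B3LYP-D3(BJ)/def2-SVP. The new bond shows a bond order of 0.50 for C7-O1 at the transition state, and C7-O1 has made 73% of its change in bond order. Around the rest of the ring the calculation finds a bond order of 0.98 for C7-C4, a bond order of 1.68 for C6-C4 and a bond order of 1.22 for C6-O1. As to where the saddle point lies along the path, the blind forecast that the transition state would be late holds: the saddle point is late.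

The charges on the two atoms that join can be followed as well. The open chain starts with 0.41 e on C7 at the reactant end of the path and -0.46 e on O1. At the top of the path stand 0.48 e on C7 at the transition state and -0.50 e on O1.

That leaves the energies, and here a convention is needed: what follows is electronic energy at ωB97M-V/def2-TZVP on geometries from B3LYP-D3(BJ)/def2-SVP in the gas phase wherever nothing else is named, with each barrier counted from the minimum at the reactant end of the path. The ring closure comes with a 41.7 kcal/mol reaction energy in electronic energy between the minima at the two ends of the path at ωB97M-V/def2-TZVP//B3LYP-D3(BJ)/def2-SVP in the gas phase. For the climb itself, three methods were tried on one set of geometries: with the saddle point and the minima on both sides kept as optimised at B3LYP-D3(BJ)/def2-SVP, the barrier in electronic energy above the minimum at the reactant end of the path in the gas phase comes to 50.5 kcal/mol at B3LYP-D3(BJ)/def2-SVP, 45.4 kcal/mol at M06-2X/def2-TZVP and 43.6 kcal/mol at ωB97M-V/def2-TZVP. The blind forecast of 42.0 kcal/mol for the barrier in electronic energy above the minimum at the reactant end of the path at ωB97M-V/def2-TZVP//B3LYP-D3(BJ)/def2-SVP in the gas phase was 1.6 kcal/mol too low, which counts as a hit.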